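`C1CC1[N+:5](=[CH2:2])[O-:7].FC[C:4]#[CH:9]`

Five atoms, C2, N5, O7, C4 and C9, make up the ring in which the bonds change in `C1CC1[N+:5](=[CH2:2])[O-:7].FC[C:4]#[CH:9]>>FC[C:4]1=[CH:9][CH2:2][N:5](C2CC2)[O:7]1`. C2-C9 forms and O7-C4 forms. C2-N5 drops to a single bond. C9-C4 is drawn triple on the left and double on the right. The step drawn here, read from left to right, is a 1,3-dipolar cycloaddition of a nitrone to an alkyne. How high is the climb to the saddle point of this step? And before any number is trusted: high in which kind of energy, counted from where, at which level, in which medium?

The first number needs a frame. The level is ωB97M-V/def2-TZVP//B3LYP-D3(BJ)/def2-SVP in the gas phase, the energies are given in electronic energy and a barrier is counted from the separated molecules, unless something else is named. In that frame the calculation finds a 10.4 kcal/mol barrier at ωB97M-V/def2-TZVP//B3LYP-D3(BJ)/def2-SVP in the gas phase, in electronic energy, above the separated molecules.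

Does the zero-point energy disturb this? With it included, the step has an 11.5 kcal/mol barrier at ωB97M-V/def2-TZVP//B3LYP-D3(BJ)/def2-SVP in the gas phase, in electronic energy with zero-point energy, above the separated molecules. Put as a shift, the barrier, counted from the separated molecules, rises by 1.1 kcal/mol when electronic energy with zero-point energy takes the place of electronic energy at B3LYP-D3(BJ)/def2-SVP in the gas phase. And enthalpy? The step then shows an 11.0 kcal/mol barrier at ωB97M-V/def2-TZVP//B3LYP-D3(BJ)/def2-SVP in the gas phase, in enthalpy, above the separated molecules. In the same form, the barrier, counted from the separated molecules, moves by 0.6 kcal/mol when enthalpy takes the place of electronic energy at B3LYP-D3(BJ)/def2-SVP in the gas phase: the two values count as about the same.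

The free energy of activation is the difference in Gibbs free energy between the saddle point and the separated reactants, at a stated temperature and standard state. What does that quantity come to for this step? The calculation reports a 23.6 kcal/mol barrier at ωB97M-V/def2-TZVP//B3LYP-D3(BJ)/def2-SVP in the gas phase, in free energy (harmonic, 1 atm), above the separated molecules. The barrier, counted from the separated molecules, rises by 13.2 kcal/mol when free energy (harmonic, 1 atm) takes the place of electronic energy at B3LYP-D3(BJ)/def2-SVP in the gas phase. Are the low modes a worry? Treated after Grimme, they give a 24.1 kcal/mol barrier at ωB97M-V/def2-TZVP//B3LYP-D3(BJ)/def2-SVP in the gas phase, in free energy (low modes after Grimme, 1 atm), above the separated molecules. The barrier, counted from the separated molecules, rises by 13.7 kcal/mol when free energy (low modes after Grimme, 1 atm) takes the place of electronic energy at B3LYP-D3(BJ)/def2-SVP in the gas phase.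

A last thing has to be known here: the standard state. With harmonic modes, the step has a 21.7 kcal/mol barrier at ωB97M-V/def2-TZVP//B3LYP-D3(BJ)/def2-SVP in the gas phase, in free energy (harmonic, 1 M), above the separated molecules. The barrier, counted from the separated molecules, rises by 11.3 kcal/mol when free energy (harmonic, 1 M) takes the place of electronic energy at B3LYP-D3(BJ)/def2-SVP in the gas phase. With Grimme's low modes, it has a 22.2 kcal/mol barrier at ωB97M-V/def2-TZVP//B3LYP-D3(BJ)/def2-SVP in the gas phase, in free energy (low modes after Grimme, 1 M), above the separated molecules. The barrier, counted from the separated molecules, rises by 11.8 kcal/mol when free energy (low modes after Grimme, 1 M) takes the place of electronic energy at B3LYP-D3(BJ)/def2-SVP in the gas phase.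

Now keep the structures and ask what the level does. One set of structures, the saddle point and the minima on both sides as optimised at B3LYP-D3(BJ)/def2-SVP, gives a barrier in electronic energy above the separated molecules in the gas phase of 5.4 kcal/mol at B3LYP-D3(BJ)/def2-SVP, 4.4 kcal/mol at B3LYP-D3(BJ)/6-31G(d), 9.5 kcal/mol at B3LYP-D3(BJ)/def2-TZVP, 3.8 kcal/mol at PBE0-D3(BJ)/def2-SVP and 10.4 kcal/mol at ωB97M-V/def2-TZVP. Keeping the functional, set against B3LYP-D3(BJ)/def2-SVP, B3LYP-D3(BJ)/def2-TZVP//B3LYP-D3(BJ)/def2-SVP raises the barrier, counted from the separated molecules, by 4.1 kcal/mol; both barriers are in electronic energy in the gas phase. Keeping the basis set, set against B3LYP-D3(BJ)/def2-SVP, PBE0-D3(BJ)/def2-SVP//B3LYP-D3(BJ)/def2-SVP lowers the barrier, counted from the separated molecules, by 1.6 kcal/mol; both barriers are in electronic energy in the gas phase.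

What of a surrounding medium? Going from the gas phase to a conductor-like polarizable continuum model of toluene at B3LYP-D3(BJ)/def2-SVP, in electronic energy, raises the barrier, counted from the separated molecules, by 1.6 kcal/mol. Under the second model of that solvent, going from the gas phase to the SMD (solvation model based on density) continuum model of toluene at B3LYP-D3(BJ)/def2-SVP, in electronic energy, raises the barrier, counted from the separated molecules, by 1.2 kcal/mol. Going from the gas phase to a conductor-like polarizable continuum model of acetonitrile at B3LYP-D3(BJ)/def2-SVP, in electronic energy, raises the barrier, counted from the separated molecules, by 3.0 kcal/mol. Under the second model here too, going from the gas phase to the SMD (solvation model based on density) continuum model of acetonitrile at B3LYP-D3(BJ)/def2-SVP, in electronic energy, raises the barrier, counted from the separated molecules, by 2.0 kcal/mol.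

And where does the step lead? The ring closes in `FCC1=CCN(C2CC2)O1`. The step has a -42.2 kcal/mol reaction energy at B3LYP-D3(BJ)/def2-SVP in the gas phase, in electronic energy, between the minima at the two ends of the path. It also has a -44.2 kcal/mol reaction energy at ωB97M-V/def2-TZVP//B3LYP-D3(BJ)/def2-SVP in the gas phase, in electronic energy, between the minima at the two ends of the path.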